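Look at what is drawn, and start with `C[N:1](O)[C:9](N)=O`. N1 carries a methyl group and a hydroxyl group, and it is bonded to the carbonyl carbon C9, which also bears an amino group. Now the partner, `N[CH:5]=[O:7]`: its carbonyl carbon C5 carries an amino group and a hydrogen, and it is double-bonded to O7.

What has to happen to reach `C[N:1](O)[CH:5](N)[O:7][C:9](N)=O`? Compare the two ends of the arrow. N1-C5 forms and C9-O7 forms. N1-C9 breaks. C5-O7 drops to a single bond. So N1 passes from one carbonyl carbon to the other, and O7 ends up linking C5 to C9. At the saddle point the reacting atoms form a ring of four atoms: N1, C5, O7 and C9.

The saddle point and the minima on both sides were optimised at B3LYP-D3(BJ)/def2-SVP, in the gas phase. Every other level you meet here is a single point on those geometries. So you have two questions. How high is this saddle point above the two molecules? And how far does that number differ from level to level?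

Let us fix the terms: barriers are counted from the separated molecules; unless something else is named they are given in electronic energy, in the gas phase, at B3LYP-D3(BJ)/def2-SVP. On the geometry's own level, the calculation arrives at a barrier in electronic energy above the separated molecules at B3LYP-D3(BJ)/def2-SVP in the gas phase that comes to 32.7 kcal/mol.

What do the other levels give? The first single point yields a barrier in electronic energy above the separated molecules at B3LYP/def2-SVP//B3LYP-D3(BJ)/def2-SVP in the gas phase that comes to 39.1 kcal/mol. The second yields a barrier in electronic energy above the separated molecules at M06-2X/def2-TZVP//B3LYP-D3(BJ)/def2-SVP in the gas phase that comes to 34.2 kcal/mol. The third yields a barrier in electronic energy above the separated molecules at ωB97M-V/def2-TZVP//B3LYP-D3(BJ)/def2-SVP in the gas phase that comes to 33.7 kcal/mol.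

Now set each of these against the geometry's own level, in the same order. For the first, going from B3LYP-D3(BJ)/def2-SVP to B3LYP/def2-SVP//B3LYP-D3(BJ)/def2-SVP, in electronic energy in the gas phase, raises the barrier, counted from the separated molecules, by 6.5 kcal/mol. For the second, going from B3LYP-D3(BJ)/def2-SVP to M06-2X/def2-TZVP//B3LYP-D3(BJ)/def2-SVP, in electronic energy in the gas phase, raises the barrier, counted from the separated molecules, by 1.5 kcal/mol. For the third, going from B3LYP-D3(BJ)/def2-SVP to ωB97M-V/def2-TZVP//B3LYP-D3(BJ)/def2-SVP, in electronic energy in the gas phase, raises the barrier, counted from the separated molecules, by 1.1 kcal/mol.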